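Student: In `CC(=O)CNC(=O)O` turning into `CC1(OC(=O)O)CN1`, what happens to the bonds along the way, and how high is the climb?

Tutor: Let us begin at the reactant end, with all bonds as drawn. With labels the reactant is `C[C:7](C[NH:8][C:4](=O)O)=[O:2]`. C7 is the ketone carbon and O2 its oxygen. One methylene group away sits N8, which carries a hydrogen and is bonded to C4, the carbon of the carboxyl group. Now look at the product, `C[C:7]1([O:2][C:4](=O)O)C[NH:8]1`. There N8 is bonded to C7, and with the methylene carbon these atoms make a ring of three. O2 stays on C7 and carries the carboxyl carbon C4.

Comparing the two drawings gives the list of changes. N8-C7 forms. C4-O2 forms. N8-C4 breaks. C7-O2 drops to a single bond. The carboxyl group moves from nitrogen to oxygen, and the reacting atoms N8, C7, O2 and C4 form a ring of four atoms at the transition state.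

That leaves questions which the drawings cannot answer. Does the change pass through one stage or several? Where on the path does the transition state lie? Which bonds have come further there? How high is the barrier?

Two conventions are needed for the walk along the path. On the energies, what follows is electronic energy at B3LYP-D3(BJ)/def2-SVP in the gas phase wherever nothing else is named, with each barrier counted from the minimum at the reactant end of the path. On the bonding, the bond orders are of Wiberg's kind, in the IAO basis and the charges are IAO charges.

As for the shape, the path has a single stage.

Now set out from the reactant end and watch three distances: nitrogen to the ketone carbon, ketone oxygen to the carboxyl carbon, and nitrogen to the carboxyl carbon. In the calculation, at 24% of the stretch of the path in which the bonds change the electronic energy at B3LYP-D3(BJ)/def2-SVP in the gas phase is 45.6 kcal/mol above the minimum at the reactant end of the path, with N8-C7 at 1.90 Å (bond order 0.20), C4-O2 at 2.15 Å (0.07), N8-C4 at 1.44 Å (0.97).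

Next comes the question of the top. Along the computed path, the transition state lies at 52% of the stretch of the path in which the bonds change, and judged by how far the bond changes have come, the transition state is central. Which bonds have come further there? For the two new bonds, at the transition state, N8-C7 is further along than C4-O2. For the two bonds at nitrogen, at the transition state, N8-C4 is less advanced than N8-C7.

Past the top, look at the same three distances again, and above all at what remains between nitrogen and the carboxyl carbon. The calculation finds that at 74% of the stretch of the path in which the bonds change the electronic energy at B3LYP-D3(BJ)/def2-SVP in the gas phase is 61.0 kcal/mol above the minimum at the reactant end of the path, with N8-C7 at 1.45 Å (bond order 0.92), C4-O2 at 1.48 Å (0.81), N8-C4 at 1.90 Å (0.30).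

Finally, the height you asked about. The top of this path corresponds to a barrier of 71.7 kcal/mol in electronic energy above the minimum at the reactant end of the path at B3LYP-D3(BJ)/def2-SVP in the gas phase. An energy evaluated anew on the same geometries yields a barrier of 67.5 kcal/mol in electronic energy above the minimum at the reactant end of the path at ωB97M-V/def2-TZVP//B3LYP-D3(BJ)/def2-SVP in the gas phase.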